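What sits around the reacting atoms? The reaction as drawn is `C[Se@:3]([CH2:4][C:2](C=O)=[CH2:6])=[O:1]>>C[Se:3][O:1][CH2:6][C:2](C=O)=[CH2:4]`. Se3 carries a methyl group, the oxygen O1 and the methylene carbon C4. C4 is joined to C2, which bears a formyl group and the terminal methylene C6.

As drawn, from left to right, this step is a [2,3]-sigmatropic rearrangement of an allylic sulfoxide or selenoxide (the Mislow-Evans type).

Which bonds must change? C6-O1 forms and C4-Se3 breaks. C2-C4 rises to a double bond, C6-C2 drops to a single bond, and Se3-O1 drops to a single bond. The reacting atoms form a ring of five atoms at the transition state.

What height should the climb have? The forecaster reasoned that the formyl group would make C6 somewhat less nucleophilic toward the oxygen, mistaking C6, the electrophilic β carbon of an enal, for a nucleophile. On that premise, it expected a climb slightly above that of the same chain without the formyl group. It judged that the polarized selenium-oxygen bond should offer a strong oxygen nucleophile and that the cyclic transition state should stay well organised.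

What should the step release? The forecaster reasoned that the selenoxide was a high-energy species with a weak and polarized selenium-oxygen bond. It expected the exchange of bonds to be clearly favorable. It expected the formyl group to stay conjugated on both sides and the full exothermicity to appear.

Now, what exactly is to be counted? What follows is electronic energy at ωB97M-V/def2-TZVP on geometries from B3LYP-D3(BJ)/def2-SVP in the gas phase, with each barrier counted from the reactant at its lowest located minimum, wherever nothing else is named. The calculation finds a 13.7 kcal/mol barrier above the reactant at its lowest located minimum, in electronic energy at ωB97M-V/def2-TZVP//B3LYP-D3(BJ)/def2-SVP in the gas phase. On the height of this climb, the blind forecast of 17.0 kcal/mol for the barrier in electronic energy above the reactant at its lowest located minimum at ωB97M-V/def2-TZVP//B3LYP-D3(BJ)/def2-SVP in the gas phase turned out 3.3 kcal/mol too high.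

Does the count depend on its starting point? One molecule rearranges here, so there are no partners to separate. The path has its own minimum at the reactant end, and the step shows a 13.7 kcal/mol barrier above the minimum at the reactant end of the path, in electronic energy at ωB97M-V/def2-TZVP//B3LYP-D3(BJ)/def2-SVP in the gas phase.

And what happens when the method changes on fixed structures? The barrier in electronic energy above the reactant at its lowest located minimum in the gas phase, always with the saddle point and the minima on both sides as optimised at B3LYP-D3(BJ)/def2-SVP, comes to 8.1 kcal/mol at B3LYP-D3(BJ)/def2-SVP, 10.9 kcal/mol at B3LYP-D3(BJ)/def2-TZVP, 13.9 kcal/mol at M06-2X/def2-TZVP, 8.7 kcal/mol at PBE0-D3(BJ)/def2-SVP and 13.7 kcal/mol at ωB97M-V/def2-TZVP. Staying with the same method, from B3LYP-D3(BJ)/def2-SVP to B3LYP-D3(BJ)/def2-TZVP//B3LYP-D3(BJ)/def2-SVP the barrier, counted from the reactant at its lowest located minimum, rises by 2.8 kcal/mol; both barriers are in electronic energy in the gas phase. Switching method and basis, from B3LYP-D3(BJ)/def2-SVP to M06-2X/def2-TZVP//B3LYP-D3(BJ)/def2-SVP the barrier, counted from the reactant at its lowest located minimum, rises by 5.8 kcal/mol; both barriers are in electronic energy in the gas phase. Switching the method alone, from B3LYP-D3(BJ)/def2-SVP to PBE0-D3(BJ)/def2-SVP//B3LYP-D3(BJ)/def2-SVP the barrier, counted from the reactant at its lowest located minimum, moves by 0.6 kcal/mol: the two values count as about the same; both barriers are in electronic energy in the gas phase.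

Where does the step lead? The step shows a reaction energy that comes to -12.7 kcal/mol between the minima at the two ends of the path, in electronic energy at B3LYP-D3(BJ)/def2-SVP in the gas phase. It also carries a reaction energy that comes to -9.5 kcal/mol between the minima at the two ends of the path, in electronic energy at ωB97M-V/def2-TZVP//B3LYP-D3(BJ)/def2-SVP in the gas phase. The two species have a reaction energy that comes to -11.6 kcal/mol between the reactant and the product, each at its lowest located minimum, in electronic energy at ωB97M-V/def2-TZVP//B3LYP-D3(BJ)/def2-SVP in the gas phase. The blind forecast of -14.0 kcal/mol for the reaction energy in electronic energy between the reactant and the product, each at its lowest located minimum at ωB97M-V/def2-TZVP//B3LYP-D3(BJ)/def2-SVP in the gas phase turned out 2.4 kcal/mol too low.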